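`[N-:2]=[N+:1]=[O:8].CC(C)(C)[CH:7]=[CH2:5]>>CC(C)(C)[C@H:7]1[N:2]=[N:1][O:8][CH2:5]1`

`[N-:2]=[N+:1]=[O:8].CN(C)C(=O)[CH:7]=[CH2:5]>>CN(C)C(=O)[C@@H:7]1[N:2]=[N:1][O:8][CH2:5]1`

The two reactions shown share their class: either one, taken from left to right as drawn, is a 1,3-dipolar cycloaddition of nitrous oxide to an alkene.

One change separates the two drawings: C7 bears a tert-butyl group in the tert-butyl member and a dimethylcarbamoyl group in the dimethylcarbamoyl member. The left-hand side of each reaction has two separate molecules: nitrous oxide, drawn as the chain N2, N1, O8 with a negative formal charge on N2 and a positive one on N1, and an alkene with its double bond C5-C7, where C5 is the methylene end. The right-hand side has one molecule, with a ring of five atoms: C7, N2, N1, O8, C5. In both members the new bonds are O8-C5 and N2-C7. O8-N1 drops to a single bond, C5-C7 drops to a single bond, and the formal charges on N2 and N1 are gone. On both sides the changed group stands directly on C7, an atom whose bonds change: an alkene carbon on the left, a ring carbon bonded to N2 and C5 on the right. The atom of the group attached to C7 is a carbon bearing three methyl groups in the tert-butyl member, and a carbonyl carbon bearing a dimethylamino nitrogen in the dimethylcarbamoyl member.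

What is compared throughout is the electronic reaction energy at B3LYP-D3(BJ)/def2-SVP; lower means further towards the negative; at 1.0 kcal/mol or less apart, two reaction energies are too close to call; for both members the reaction energy is taken between the separate, relaxed molecules of the two sides, right-hand side less left-hand side; in the solvent model no structure is relaxed again: reactants and products stand as optimised in the gas phase.

For the reaction energy in the gas phase the calculation returns -9.3 kcal/mol for the tert-butyl member and -8.1 kcal/mol for the dimethylcarbamoyl member: a difference of 1.2 kcal/mol, and the tert-butyl member lies lower.

The tert-butyl member has a reaction energy of -10.7 kcal/mol in a conductor-like polarizable continuum model of toluene, the dimethylcarbamoyl member one of -8.3 kcal/mol; the difference comes to 2.4 kcal/mol, and the lower value belongs to the tert-butyl member.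

The difference, the dimethylcarbamoyl member's reaction energy less the tert-butyl member's, is what a formal exchange would cost or give: the dimethylcarbamoyl member's reaction forwards together with the tert-butyl member's backwards.

As the medium changes, the tert-butyl member's reaction energy shifts by -1.4 kcal/mol, the dimethylcarbamoyl member's by -0.2 kcal/mol; the difference between the two changes by 1.2 kcal/mol, from +1.2 kcal/mol to +2.4 kcal/mol.

The count for this class covers 242 pairs built from 211 reactions: by size, reaction energies shift by 1.0 kcal/mol in the median and differences change by 0.3 kcal/mol; eight in ten differences change by no more than 0.6 kcal/mol; ranking is possible in the gas phase for 177 pairs: in the conductor-like model of toluene the ranking comes out the same in 166, opposite in none, too close to call in 11; the pairs counted for the class include this pair.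

If a further pair from the class is to be judged, take the difference in the conductor-like model of toluene to be its value in the gas phase: within 0.6 kcal/mol of that value eight times out of ten; in 166 of the 177 ranked pairs the lower member stays the same; single reaction energies are shifted at least twice as much, 1.0 kcal/mol against 0.3 kcal/mol in the median; agreement between the two settings is counted; the accuracy of the continuum model is a separate matter.

For this pair the rule is off by 1.2 kcal/mol, a miss outside the 0.6 kcal/mol that covers eight pairs in ten; in the gas phase as in the conductor-like model of toluene, the lower reaction energy belongs to the tert-butyl member.

How often such an estimate holds was counted on some computed cases of the class; for further cases it may hold less often.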